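The forecaster could see the two drawn structures, the list of bonds that change, and the level and medium asked for; it could see no energy, no length and no bond order of the calculation. The reaction is `[CH2:3]=[N+:9]=[N-:7].COC(=O)C1=CC(=O)[CH:4]=[CH:5]C1=O>>COC(=O)C1=CC(=O)[C@H:4]2[CH2:3][N:9]=[N:7][C@H:5]2C1=O`, and partner A is `[CH2:3]=[N+:9]=[N-:7]`, which bears C3, N7 and N9, and partner B is `COC(=O)C1=CC(=O)[CH:4]=[CH:5]C1=O`, which bears C4 and C5. As drawn, C3 is the methylene end of a chain of three atoms that runs through N9 to the terminal N7. C4 and C5 are the two ring carbons of the double bond that carries only hydrogen, and each of them stands next to a carbonyl carbon of the six-membered ring. The ester group sits on the other double bond of that ring. Two new bonds are needed: C3-C4 forms and N7-C5 forms, so a second ring is fused onto the first one.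

The forecaster reasoned that only pi bonds are consumed, so that the step should release much energy and its transition state should look like the reactants. The forecaster pictured the methylene carbon as the nucleophilic end of the three-atom chain. The forecaster judged the double bond between the two carbonyl groups to be a strong acceptor, which the ester group was thought to strengthen further. The carbon-carbon contact would therefore be the tighter of the two at the transition state, and the nitrogen-carbon contact would be the more stretched. Both carbonyl groups were expected to stabilise negative charge arriving in the ring, and the barrier should be small for that reason. The forecaster assumed a weakly bound complex of the two molecules as the starting point of the climb.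

The geometry of the saddle point comes next, where the reacting atoms form a ring of five. The optimised structure has a C3-C4 distance of 2.13 Å at the transition state; the forecast of 2.22 Å for C3-C4 is 0.09 Å longer than the calculated value and counts as a hit. The second contact shows an N7-C5 distance of 2.34 Å. The forecast of 2.45 Å for N7-C5 is 0.11 Å longer than the calculated value and counts as a hit. At the other end stand a C3-C4 distance of 1.54 Å at the product end of the path and an N7-C5 distance of 1.52 Å.

How far the bonding has come is a matter of bond orders, and by bond order is meant the Wiberg bond order in the IAO basis, by charge the IAO charge, at B3LYP-D3(BJ)/def2-SVP. By that count C3-C4 has covered 41% of the way to its product bond order at the transition state, and N7-C5 has covered 29% of the way to its product bond order. In the mean, the two forming bonds have made 35% of their change in bond order on average. On the position of the saddle point along the path, the blind forecast that the transition state would be early holds: the transition state is early.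

The height of the climb remains. For what follows, energies are given in electronic energy at ωB97M-V/def2-TZVP//B3LYP-D3(BJ)/def2-SVP in the gas phase, unless something else is named, and a barrier is counted from the complex of the two partners. The whole step has a reaction energy of -26.3 kcal/mol in electronic energy between the minima at the two ends of the path at ωB97M-V/def2-TZVP//B3LYP-D3(BJ)/def2-SVP in the gas phase. The calculation gives a barrier in electronic energy above the complex of the two partners at ωB97M-V/def2-TZVP//B3LYP-D3(BJ)/def2-SVP in the gas phase that comes to 14.8 kcal/mol. As for this height, the blind forecast of 9.0 kcal/mol for the barrier in electronic energy above the complex of the two partners at ωB97M-V/def2-TZVP//B3LYP-D3(BJ)/def2-SVP in the gas phase lies 5.8 kcal/mol under the calculated value.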